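`C[N+:4](C)([O-:1])[CH2:7][CH2:3]C(F)(F)F>>C[N:4](C)[OH:1].FC(F)(F)[CH:3]=[CH2:7]`

`C[N+:4](C)([O-:1])[CH2:7][CH2:3]CCl>>C[N:4](C)[OH:1].ClC[CH:3]=[CH2:7]`

The two reactions drawn here belong to one class: read from left to right, each is a Cope elimination.

The 3,3,3-trifluoropropyl member and the 3-chloropropyl member share one reacting core: a tertiary amine oxide. Its nitrogen, N4, carries the formal positive charge, two methyl groups and O1, which carries the formal negative charge. The third substituent on N4 is a three-carbon chain, attached through the methylene carbon C7. C7 is bonded to C3, and C3 bears H3. In both reactions one bond forms and two break: H3-O1 forms, H3-C3 breaks and C7-N4 breaks. C3-C7 rises to a double bond. The one group that is changed stands directly on C3, a reacting atom: it is a trifluoromethyl group in the 3,3,3-trifluoropropyl member and a chloromethyl group in the 3-chloropropyl member. In the trifluoromethyl group, three fluorines are bonded to the carbon attached to C3; in the chloromethyl group, that carbon bears one chlorine and two hydrogens. No bond of either group forms or breaks. Each reaction gives two products. One is common to both: the hydroxylamine in which N4 bears the two methyl groups and O1, with the former H3 now on O1. The other is the terminal alkene built on C7 and C3, with the changed group still on C3.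

Either member's barrier starts from the reactant at its lowest located minimum; electronic energy and the gas phase apply to every barrier here; two barriers that lie 1.0 kcal/mol or less apart count as too close to call; each structure is the one optimised at B3LYP-D3(BJ)/def2-SVP, whatever the level of its energy. At B3LYP/def2-SVP one finds a barrier of 14.7 kcal/mol for the 3,3,3-trifluoropropyl member and of 17.4 kcal/mol for the 3-chloropropyl member; the 3,3,3-trifluoropropyl member's is the lower by 2.7 kcal/mol. At B3LYP-D3(BJ)/def2-SVP, the 3,3,3-trifluoropropyl member has a barrier of 14.6 kcal/mol and the 3-chloropropyl member one of 19.0 kcal/mol; the gap is 4.4 kcal/mol, and the lower barrier is the 3,3,3-trifluoropropyl member's. Set against B3LYP/def2-SVP, B3LYP-D3(BJ)/def2-SVP moves the 3,3,3-trifluoropropyl member's barrier by -0.1 kcal/mol and the 3-chloropropyl member's by +1.6 kcal/mol: the gap (the 3-chloropropyl member's barrier less the 3,3,3-trifluoropropyl member's) goes from +2.7 kcal/mol to +4.4 kcal/mol and so moves by 1.7 kcal/mol. Over 65 counted pairs, made of 82 reactions of this class, the median size of a barrier's move is 1.0 kcal/mol, that of a gap's move 0.7 kcal/mol; 1.8 kcal/mol or less is the move of eight gaps in ten; where the gap is called at B3LYP/def2-SVP, in 49 pairs, the order holds at B3LYP-D3(BJ)/def2-SVP in 45, turns in none and is too close to call in 4; this pair is one of those counted. As for a further pair of this class, carry the gap over from B3LYP/def2-SVP to B3LYP-D3(BJ)/def2-SVP unchanged and allow 1.8 kcal/mol, which covers eight cases of ten; the barriers themselves move somewhat further: 1.0 kcal/mol in the median against 0.7 kcal/mol, less than twice as far; these numbers are on the change of level alone, not on how true either level is. The gap of this pair moves by 1.7 kcal/mol, which lies within the 1.8 kcal/mol that covers eight cases of ten; and the order stands: the lower barrier is the 3,3,3-trifluoropropyl member's at B3LYP/def2-SVP and at B3LYP-D3(BJ)/def2-SVP.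

How often such an estimate holds was counted on some computed cases of the class; for further cases it may hold less often.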